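`C[C:9]#[N+:6][CH2-:2].C[C:5]#[C:1]c1cccc(Cl)c1`

Which bonds among C9, C5, C2 and C1 have to be made, and which broken, in `C[C:9]#[N+:6][CH2-:2].C[C:5]#[C:1]c1cccc(Cl)c1>>C[C:9]1=[N:6][CH2:2][C:1](c2cccc(Cl)c2)=[C:5]1C`? The step drawn here, read from left to right, is a 1,3-dipolar cycloaddition of a nitrile ylide to an alkyne.

Start on the left of the arrow. The nitrile ylide `[CH2-:2][N+:6]#[C:9]C` has a backbone that runs from C9 through N6 to C2. C9 carries a methyl group and is triple-bonded to N6, N6 bears the formal positive charge, and C2 is a methylene end with the formal negative charge. What meets it? The alkyne `C[C:5]#[C:1]c1cccc(Cl)c1` has its triple bond between C5 and C1; C5 carries a methyl group, and C1 carries a phenyl ring with a chlorine meta to the point of attachment.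

Now look at the right of the arrow. You find one neutral molecule, `C[C:9]1=[N:6][CH2:2][C:1](c2cccc(Cl)c2)=[C:5]1C`, with a five-membered ring made of C9, N6, C2, C1 and C5. What is new? C9-C5 forms, and C2-C1 forms. And what is gone? No bond is lost outright: C5-C1 drops to a double bond, and the carbon-nitrogen triple bond of the ylide becomes a double bond. You will also see that both formal charges have disappeared, and that C2 is now a ring methylene between N6 and C1.

A reaction energy is the difference between the separate, relaxed molecules of the two sides; all energies are electronic energies in the gas phase; both levels are run on one set of geometries, from B3LYP-D3(BJ)/def2-SVP. This step's reaction energy reads -91.0 kcal/mol at B3LYP-D3(BJ)/def2-SVP and -95.3 kcal/mol at ωB97M-V/def2-TZVP; that is a shift of -4.3 kcal/mol. In this class, with 296 steps counted, the median shift is -2.9 kcal/mol, with eight of ten between -4.5 kcal/mol and -2.2 kcal/mol; among those counted, this step lies inside that span. As to a further step of the class, the reaction energy at ωB97M-V/def2-TZVP is estimated as the one at B3LYP-D3(BJ)/def2-SVP less 2.9 kcal/mol, give or take 1.6 kcal/mol, as far as that span reaches from the median; that margin is on the change of level alone. Worked on this step, -91.0 kcal/mol less 2.9 kcal/mol makes -93.9 kcal/mol; at ωB97M-V/def2-TZVP the calculation gives -95.3 kcal/mol, 1.4 kcal/mol away, inside the margin.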